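`[BH3-:3][NH3+:7].C[Si](C)(C)CC[CH:5]=[O:1]`

Two bonds have to form, H7-O1 and H3-C5, two have to break, H7-N7 and B3-H3, and C5-O1 drops to a single bond. The whole change, with its labels, is `[BH3-:3][NH3+:7].C[Si](C)(C)CC[CH:5]=[O:1]>>[BH2:3][NH2:7].C[Si](C)(C)CC[CH2:5][OH:1]`. One of the two molecules going in is ammonia borane, `[BH3-][NH3+]`, labelled `[BH3-:3][NH3+:7]`. Its boron B3 and its nitrogen N7 are joined by a single bond. B3 carries the formal negative charge and three hydrogens, H3 among them. N7 carries the formal positive charge and three hydrogens, H7 among them.

The other molecule is an aldehyde, `C[Si](C)(C)CCC=O`, labelled `C[Si](C)(C)CC[CH:5]=[O:1]`. Its carbonyl carbon C5 carries one hydrogen and is double-bonded to O1, and O1 has no other partner. The remaining bond of C5 leads into a chain of two methylene groups, and the second methylene is bonded to silicon. The silicon bears three methyl groups, which completes a trimethylsilyl group, separated from C5 by those two methylene groups. Neither molecule has a ring.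

Two molecules come out. One is aminoborane, `BN`, labelled `[BH2:3][NH2:7]`: B3 and N7 are still joined, each carries two hydrogens, and the formal charges are gone. The other is an alcohol, `C[Si](C)(C)CCCO`, labelled `C[Si](C)(C)CC[CH2:5][OH:1]`. C5 is now a methylene group carrying the former H3 and its original hydrogen, and O1 is a hydroxyl oxygen carrying the former H7. The two methylene groups of the chain stay in place between C5 and silicon, and the trimethylsilyl group stays at the end of the chain, with its three methyl groups unchanged.

A card of this reaction's class is counted over 43 reactions that we have computed ourselves, each with a path that joins its two ends; each is, as drawn, a transfer of two hydrogens from an amine borane to a carbonyl group; all of them pair ammonia borane or an amine borane with an aliphatic aldehyde. Energies are electronic energies at ωB97M-V/def2-TZVP//B3LYP-D3(BJ)/def2-SVP in the gas phase; a barrier counts from the separated molecules. Eight of ten barriers of the card lie between 0.8 kcal/mol and 5.4 kcal/mol; the median is 2.9 kcal/mol. As an estimate for a member left out, the median of the others has a mean absolute error of 1.8 kcal/mol; for 65% of the members it lies within two kcal/mol. Made without this reaction, the estimate is 2.9 kcal/mol. Calculated, the barrier is 3.8 kcal/mol. That lies inside the span of the card's middle eight tenths. The estimate missed by 0.9 kcal/mol, too low; that is smaller than the card's mean error of 1.8 kcal/mol. At the saddle point, H7-O1 measures 1.33 Å to 1.41 Å in eight of ten of the card's reactions, 1.38 Å by the card's estimate and 1.37 Å in the calculation; H3-C5 measures 1.36 Å to 1.42 Å in eight of ten of the card's reactions, 1.39 Å by the card's estimate and 1.41 Å in the calculation; H7-N7 measures 1.13 Å to 1.16 Å in eight of ten of the card's reactions, 1.14 Å by the card's estimate and 1.14 Å in the calculation; B3-H3 measures 1.35 Å to 1.38 Å in eight of ten of the card's reactions, 1.37 Å by the card's estimate and 1.36 Å in the calculation. The saddle point is early, judged by how far the bond changes have come.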